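`CCC[C:1]#[N+:2][S-:5].CS[CH:6]=[CH2:7]>>CCC[C:1]1=[N:2][S:5][CH2:7][C@@H:6]1SC`

`CCC[C:1]#[N+:2][S-:5].C[Se][CH:6]=[CH2:7]>>CCC[C:1]1=[N:2][S:5][CH2:7][C@@H:6]1[Se]C`

The two reactions shown share their class: either one, taken from left to right as drawn, is a 1,3-dipolar cycloaddition of a nitrile sulfide to an alkene.

Both reactions start from one and the same nitrile sulfide: a propyl chain on C1, then the row C1, N2, S5, with a formal plus charge on N2 and a formal minus charge on S5. Its partner on the left-hand side is an alkene with a plain methylene end at C7 and a substituted carbon at C6. In the methylthio member that carbon carries a methylthio group; in the methylseleno member it carries a methylseleno group. That group is the one change between the two members.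

On the right-hand side of each reaction stands one molecule, built around a five-membered ring that holds one sulfur and one nitrogen. The ring closes through two new bonds, C1-C6 and S5-C7. C6-C7 drops to a single bond. C1-N2, triple on the left, is double on the right, and the formal charges on N2 and S5 are gone. The varied group stands directly on C6 on both sides, so it sits on an atom whose bonds change: on the left on an alkene carbon, on the right on a ring carbon bonded to C1 and C7.

Which member has the lower, that is the more negative, reaction energy is said only for differences above 1.0 kcal/mol; structures are not part of the comparison: reactants and products are those optimised at B3LYP-D3(BJ)/def2-SVP for both levels; right-hand side less left-hand side, taken between the separate, relaxed molecules of the two sides: that is either member's reaction energy; the four reaction energies are electronic energies, computed for the gas phase.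

For the reaction energy at M06-2X/def2-TZVP the calculation returns -42.8 kcal/mol for the methylthio member and -45.3 kcal/mol for the methylseleno member, so that the methylseleno member lies 2.5 kcal/mol lower.

The methylthio member's reaction energy at ωB97M-V/def2-TZVP amounts to -48.8 kcal/mol, the methylseleno member's to -51.2 kcal/mol, so that the methylseleno member lies 2.4 kcal/mol lower.

Subtracting the methylthio member's reaction energy from the methylseleno member's gives the energy of a formal exchange: the methylseleno member's reaction forwards, the methylthio member's backwards.

On going from M06-2X/def2-TZVP to ωB97M-V/def2-TZVP the reaction energy of the methylthio member shifts by -6.0 kcal/mol, the one of the methylseleno member by -5.9 kcal/mol: the difference goes from -2.5 kcal/mol to -2.4 kcal/mol, a change of 0.1 kcal/mol.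

Within the class (1,131 counted pairs from 621 reactions), the median shift of a reaction energy is 6.0 kcal/mol in size, the median change of a difference 0.4 kcal/mol; eight in ten differences change by 0.8 kcal/mol or less; a lower member can be named at M06-2X/def2-TZVP in 890 pairs: at ωB97M-V/def2-TZVP the same member is lower in 823, the other in none, and the call is too close in 67; this pair was itself counted.

Looking ahead to the next pair of this class, estimate the difference at ωB97M-V/def2-TZVP by the one at M06-2X/def2-TZVP; eight times out of ten the two lie within 0.8 kcal/mol; the lower member stays the lower in 823 of 890 pairs that can be ranked; for a single reaction energy the median shift is 6.0 kcal/mol, two times the difference's 0.4 kcal/mol or more; what is measured is the change of level, not the error of either level.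

For this pair the rule is off by 0.1 kcal/mol, a miss within the 0.8 kcal/mol that covers eight pairs in ten; and the methylseleno member keeps the lower reaction energy from M06-2X/def2-TZVP to ωB97M-V/def2-TZVP.

How often such an estimate holds was counted on some computed cases of the class; for further cases it may hold less often.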